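One group is all that separates the two reactants. The hydrogen member is `O=[S@@:3]1[CH2:6][CH:8]=[CH:9][CH2:5][O:7]1`, and the 2-fluorophenyl member is `O=[S@@:3]1[CH2:6][C:8](c2ccccc2F)=[CH:9][CH2:5][O:7]1`, where the hydrogen on C8 has given way to that aryl ring. Each reactant is a six-membered ring of S3, C6, C8, C9, C5 and O7, with a double bond between C8 and C9 and an exocyclic oxygen on S3.

The reaction opens that ring, here drawn for the 2-fluorophenyl member: `O=[S@@:3]1[CH2:6][C:8](c2ccccc2F)=[CH:9][CH2:5][O:7]1>>O=[S:3]=[O:7].Fc1ccccc1[C:8](=[CH2:6])[CH:9]=[CH2:5]`. C6-S3 breaks and C5-O7 breaks. Sulfur dioxide departs with S3 and O7 as S3-O7 rises to a double bond, and a diene stays behind: C6-C8 rises to a double bond, C9-C5 rises to a double bond, and C8-C9 drops to a single bond. The hydrogen member does the same and leaves butadiene.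

Where, then, does the group sit? C8 holds neither breaking bond. It is joined directly to C6, one end of C6-S3, and through C9 it stands two bonds from C5, one end of C5-O7. What does the group do to the barrier? And does it reach the two breaking bonds alike?

Start with the height of the barrier. The level is ωB97M-V/def2-TZVP//B3LYP-D3(BJ)/def2-SVP in the gas phase and the energies are given in electronic energy, unless something else is named; a barrier is counted from the reactant at its lowest located minimum. Going from the hydrogen member to the 2-fluorophenyl member lowers the barrier in electronic energy above the reactant at its lowest located minimum at ωB97M-V/def2-TZVP//B3LYP-D3(BJ)/def2-SVP in the gas phase by 1.8 kcal/mol, from 26.0 kcal/mol to 24.2 kcal/mol.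

Now the transition state of each member, bond by bond. C6 is the neighbour of C8, and the question goes there: how long is C6-S3 at the saddle point in the two members? C6-S3 at the transition state of the hydrogen member, 2.30 Å, is longer than that bond at the transition state of the 2-fluorophenyl member, 2.20 Å.

The other breaking bond lies beyond C9. What distance does that end of the ring show? C5-O7 at the transition state of the 2-fluorophenyl member, 2.01 Å, is longer than that bond at the transition state of the hydrogen member, 1.95 Å.

How far have the two breaking bonds changed, counted in bond order? Bond orders are Wiberg bond orders in the IAO basis, at B3LYP-D3(BJ)/def2-SVP. For the pair, the mean share of their change in bond order that the two breaking bonds have made at the transition state of the hydrogen member, 56%, and that at the transition state of the 2-fluorophenyl member, 57%, are about the same. How evenly do the two share that change? The synchronicity at the transition state of the hydrogen member, 0.99, is larger than that at the transition state of the 2-fluorophenyl member, 0.90. As for the place on the path, the transition state is central in both members.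

The step ends at the separated products, sulfur dioxide `O=S=O` and, on the 2-fluorophenyl side, the diene `C=CC(=C)c1ccccc1F`. How do the two ends of the step compare across the pair? The reaction energy in electronic energy between the separate, relaxed molecules of the two sides at ωB97M-V/def2-TZVP//B3LYP-D3(BJ)/def2-SVP in the gas phase for the 2-fluorophenyl member, 10.7 kcal/mol, is higher than that for the hydrogen member, 8.8 kcal/mol.

Does the C5-O7 distance go along with the barrier here?

In this pair the lower barrier in electronic energy above the reactant at its lowest located minimum at ωB97M-V/def2-TZVP//B3LYP-D3(BJ)/def2-SVP in the gas phase goes with the longer C5-O7 distance at the transition state.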